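`CO[B:2](OC)[CH2:1][C:6](C(C)(C)C)=[O:9]`

B2-O9 has to be made and B2-C1 has to be broken in the reaction as drawn, `CO[B:2](OC)[CH2:1][C:6](C(C)(C)C)=[O:9]>>CO[B:2](OC)[O:9][C:6](C(C)(C)C)=[CH2:1]`. The step drawn here, read from left to right, is a 1,3-shift of boron from carbon to oxygen in an alpha-boryl ketone. The step has one reactant and one product, and both hold the same atoms. Neither structure carries a formal charge, and neither contains a ring. The reactant, `CO[B:2](OC)[CH2:1][C:6](C(C)(C)C)=[O:9]`, has three groups on boron: two methoxy groups, each bound through its oxygen atom, and the methylene carbon C1. C1 bears two hydrogen atoms and links B2 to the carbonyl carbon C6. C6 has three neighbours: C1, the quaternary carbon of a tert-butyl group, and the carbonyl oxygen O9, which is joined to it by a double bond. O9 has C6 as its single neighbour in the reactant. The chain from B2 to O9 therefore runs through C1 and C6, and all four bonds that change lie on this chain or close it. B2-C1 breaks. B2-O9 forms, and this new bond joins the two ends of the chain. C1-C6 rises to a double bond. C6-O9 drops to a single bond. The two methoxy groups remain on B2 and the tert-butyl group remains on C6, and no hydrogen atom changes its carbon. The product, `[CH2:1]=[C:6]([O:9][B:2](OC)OC)C(C)(C)C`, has boron bound to three oxygen atoms, O9 bridging B2 and C6, and C1 as a methylene end doubly bound to C6. Electronic energies in the gas phase, barriers from the reactant at its lowest located minimum; both levels on geometries from B3LYP-D3(BJ)/def2-SVP. This step's barrier is 24.9 kcal/mol at M06-2X/def2-TZVP and 25.6 kcal/mol at ωB97M-V/def2-TZVP: it moves by +0.7 kcal/mol. Over 41 steps of the class, computed alike, that change has a median of +0.5 kcal/mol; its middle eight tenths run from +0.1 kcal/mol to +1.0 kcal/mol: this step lies inside that span. A small median move, +0.5 kcal/mol: what counts on a next step of this class computed alike is the allowance, 0.5 kcal/mol around the barrier at M06-2X/def2-TZVP with the median added: it held in eight of ten or more of these steps. This step's own sum, 25.4 kcal/mol, misses its barrier at ωB97M-V/def2-TZVP by 0.2 kcal/mol: within the allowance; without the median added the miss is 0.7 kcal/mol; this step is itself among the 41 steps counted.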